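Student: Which bonds change in this step, and how far does its barrier depend on the kind of calculation?

Tutor: Start with the groups on the reacting carbons in the reaction as drawn: `CC(C)[C@@]1(C)C[C@@:5]2(C)[N:4]=[N:2][C@@H:8]1[N:9]=[N:3]2>>CC(C)[C@@]1(C)C[C:5](C)=[N:4][N:2]=[CH:8]1.[N:9]#[N:3]`. The step drawn here, read from left to right, is a retro-Diels-Alder loss of dinitrogen from the bicyclic adduct of an azine and an alkene. In the reactant, C5 and C8 are the bridgeheads of a bicycle with three bridges of two atoms each. Two of these bridges are pairs of nitrogen atoms joined by a double bond: N2-N4 and N3-N9. The third bridge is a methylene group on C5 and a quaternary carbon on C8, and that quaternary carbon carries a methyl group and an isopropyl group. Beyond its ring bonds, C5 bears a methyl group and C8 bears one hydrogen. In the step, C5-N3 breaks and N9-C8 breaks, which releases N3 and N9 as dinitrogen, and N3-N9 rises to a triple bond. The product ring has six members: C5, N4, N2, C8 and the two carbons of the third bridge. In it, C5-N4 and C8-N2 rise to double bonds and N2-N4 drops to a single bond.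

Geometries from B3LYP-D3(BJ)/def2-SVP; on them electronic energies in the gas phase, barriers from the reactant at its lowest located minimum. Between B3LYP/def2-SVP and B3LYP-D3(BJ)/def2-SVP this step's barrier moves by -0.1 kcal/mol: from 10.6 kcal/mol to 10.5 kcal/mol. That move has a median of +0.3 kcal/mol in its class (376 steps computed alike) and runs from +0.1 kcal/mol to +0.6 kcal/mol in eight of ten: this step lies under the lower end of that span. A small median move, +0.3 kcal/mol: the allowance is what to mind; what carries over to a next step computed alike is the barrier at B3LYP/def2-SVP plus the class's median, with an allowance of 0.3 kcal/mol, as an estimate of the barrier at B3LYP-D3(BJ)/def2-SVP: of the steps counted, eight of ten or more bear that out. Two distances for this step: 0.1 kcal/mol between its barriers at B3LYP/def2-SVP and at B3LYP-D3(BJ)/def2-SVP as they stand, 0.4 kcal/mol once the median is added (10.9 kcal/mol): the latter is outside the allowance; for this one step adding the median widens the miss. This step is one of the 376 steps counted.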